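`C[C:4](=[O:5])[CH:9]=[C:10]=[O:7].CC(C)[C:3]#[CH:1]`

The ketene `C[C:4](=[O:5])[CH:9]=[C:10]=[O:7]` carries a methyl group on C4 and a hydrogen on C9. Its partner is a terminal alkyne with a hydrogen on C1 and the varied group on C3. That group is isopropyl in `[CH:1]#[C:3]C(C)C` and trifluoromethyl in `[CH:1]#[C:3]C(F)(F)F`. It sits directly on an atom that gains a bond, and C1, the other alkyne carbon, is its neighbour. For the isopropyl member the reaction is drawn as `C[C:4](=[O:5])[CH:9]=[C:10]=[O:7].CC(C)[C:3]#[CH:1]>>CC(C)[c:3]1[o:5][c:4](C)[cH:9][c:10](=[O:7])[cH:1]1`. Two bonds form: O5-C3 and C10-C1. In the same step C4-C9 rises to a double bond, while O5-C4 and C9-C10 each drop to a single bond and C1-C3 drops from a triple to a double bond. The drawn product `Cc1cc(=O)cc(C(C)C)o1` has a six-membered ring.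

What should the change of group do? The forecaster reasoned that the ketene carbon C10 would be strongly electrophilic and that O5 would be the nucleophilic end. It expected the best match with an alkyne whose terminal carbon C1 could reach toward C10 as a nucleophile. An alkyl group on C3 should push density toward C1 and should stabilise cationic character on C3. The trifluoromethyl group should withdraw density from the whole alkyne and should destabilise positive charge on C3. The forecaster concluded that the isopropyl member would have the lower barrier by a clear margin, and it guessed a figure for that gap.

Unless something else is named, an energy here is an electronic energy at ωB97M-V/def2-TZVP on geometries from B3LYP-D3(BJ)/def2-SVP in the gas phase, and a barrier is counted from the separated molecules. The blind forecast that the isopropyl member would have the lower barrier holds: the barrier in electronic energy above the separated molecules at ωB97M-V/def2-TZVP//B3LYP-D3(BJ)/def2-SVP in the gas phase for the trifluoromethyl member, 22.7 kcal/mol, is higher than that for the isopropyl member, 19.2 kcal/mol. On the size of the gap, the blind forecast of 4.0 kcal/mol for the gap by which the isopropyl member would lie below the other, both barriers taken in electronic energy above the separated molecules at ωB97M-V/def2-TZVP//B3LYP-D3(BJ)/def2-SVP in the gas phase, came out 0.5 kcal/mol too large, which counts as a hit. Set side by side in the calculation, the barrier in electronic energy above the separated molecules at ωB97M-V/def2-TZVP//B3LYP-D3(BJ)/def2-SVP in the gas phase of the isopropyl member lies 3.5 kcal/mol below that of the trifluoromethyl member.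

What do the two transition states look like, bond by bond? Bond orders are Wiberg bond orders in the IAO basis, at B3LYP-D3(BJ)/def2-SVP. The bond to ask about now is O5-C3, the one that ends on the carbon bearing the varied group. The share of its change in bond order that O5-C3 has made at the transition state of the trifluoromethyl member, 20%, is larger than that at the transition state of the isopropyl member, 12%. Then comes C10-C1, the one that ends on the neighbouring carbon. The share of its change in bond order that C10-C1 has made at the transition state of the isopropyl member, 35%, is larger than that at the transition state of the trifluoromethyl member, 24%.

How do the two bonds stand within the isopropyl member? At the transition state of the isopropyl member, C10-C1 is further along than O5-C3.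

And how do they stand as a pair in each member? The mean share of their change in bond order that the two forming bonds have made at the transition state of the trifluoromethyl member, 22%, and that at the transition state of the isopropyl member, 23%, are about the same, and the transition state is early in both members.

How evenly do the two bonds change? The synchronicity at the transition state of the trifluoromethyl member, 0.91, is larger than that at the transition state of the isopropyl member, 0.50.

Where does the step end? The isopropyl member ends at `Cc1cc(=O)cc(C(C)C)o1`, the trifluoromethyl member at `Cc1cc(=O)cc(C(F)(F)F)o1`. The reaction energy in electronic energy between the separate, relaxed molecules of the two sides at ωB97M-V/def2-TZVP//B3LYP-D3(BJ)/def2-SVP in the gas phase for the isopropyl member, -59.1 kcal/mol, is higher than that for the trifluoromethyl member, -60.3 kcal/mol.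

Does the barrier go along with how far C10-C1 has come at the transition state?

In this pair the lower barrier in electronic energy above the separated molecules at ωB97M-V/def2-TZVP//B3LYP-D3(BJ)/def2-SVP in the gas phase goes with the larger share of its change in bond order that C10-C1 has made at the transition state.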